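Let us start with what is drawn on the board. The dimethoxymethyl member runs as `Cl[C:8]1=[CH:5]C[CH:6]=[CH:2]1.COC(OC)[CH:1]=[O:3]>>COC(OC)[C@@H:1]1[C@@H:6]2C[C@@H:5]([C:8](Cl)=[CH:2]2)[O:3]1`. The diene is `Cl[C:8]1=[CH:5]C[CH:6]=[CH:2]1`, a five-membered ring in which C5 and C6 are the two ends, C2 and C8 are the inner carbons, and a methylene carbon bridges C5 and C6. The chlorine sits on C8, next to the end C5. The aldehyde `COC([CH:1]=[O:3])OC` offers its C1-O3 double bond, and C1 carries the dimethoxymethyl group. In the other member the aldehyde is `[O:3]=[CH:1]C(F)F`, with a difluoromethyl group on C1 and the same diene. The one change therefore stands directly on an atom that takes up a new bond. C6-C1 forms, and C5-O3 forms in the same step. C1-O3 drops to a single bond, C2-C8 rises to a double bond, and C6-C2 and C8-C5 drop to single bonds.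

What would we expect from the structures alone? The forecaster reasoned that two fluorines on the carbon next to C1 would strip C1 of electron density. The forecaster expected the accepting orbital of the carbonyl to sit low in energy and C1 to attract C6 strongly. The forecaster argued that the dimethoxymethyl group would withdraw markedly less. The forecaster mistakenly thought that its oxygen lone pairs might also push some density back toward C1, though a saturated carbon keeps them out of conjugation with the carbonyl, and reasoned that the group's extra size should add a penalty near the forming bonds. The forecaster concluded that the difluoromethyl aldehyde would have the lower barrier and that the gap between the members could be given as one figure.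

Here the level is ωB97M-V/def2-TZVP//B3LYP-D3(BJ)/def2-SVP in the gas phase, energies are told in electronic energy and a barrier is measured from the separated molecules, save where something else is named. Each member's transition state is the exo one; the endo paths are not compared here. On the ranking of the two members, the blind forecast that the difluoromethyl member would have the lower barrier holds: the barrier in electronic energy above the separated molecules at ωB97M-V/def2-TZVP//B3LYP-D3(BJ)/def2-SVP in the gas phase for the difluoromethyl member, 16.3 kcal/mol, is lower than that for the dimethoxymethyl member, 19.1 kcal/mol. As for the size of the separation, the blind forecast of 3.0 kcal/mol for the gap by which the difluoromethyl member would lie below the other, both barriers taken in electronic energy above the separated molecules at ωB97M-V/def2-TZVP//B3LYP-D3(BJ)/def2-SVP in the gas phase, came out 0.2 kcal/mol too large, which counts as a hit. Read from the dimethoxymethyl side, the barrier in electronic energy above the separated molecules at ωB97M-V/def2-TZVP//B3LYP-D3(BJ)/def2-SVP in the gas phase of the dimethoxymethyl member lies 2.8 kcal/mol above that of the difluoromethyl member.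

Now we look at each transition state. The group stands on C1. The bond to ask about next is C6-C1, and then C5-O3. We need our terms on the board here: the charges are IAO charges and the bond orders are of Wiberg's kind, in the IAO basis, at B3LYP-D3(BJ)/def2-SVP. At the transition state of the difluoromethyl member, C6-C1 is further along than C5-O3. Turning to the other aldehyde, at the transition state of the dimethoxymethyl member, C5-O3 is less advanced than C6-C1. Along the path, the transition state is central in both members. Across the reacting atoms of the pair, the two members are about the same in the mean share of their change in bond order that the two forming bonds have made, the charge on C6, the charge on C5, the charge on C1, the charge on O3 and the synchronicity, all at the transition state.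

Where does each step end? The products are the bridged rings `COC(OC)[C@H]1O[C@H]2C[C@@H]1C=C2Cl` and `FC(F)[C@H]1O[C@H]2C[C@@H]1C=C2Cl`. The reaction energy in electronic energy between the separate, relaxed molecules of the two sides at ωB97M-V/def2-TZVP//B3LYP-D3(BJ)/def2-SVP in the gas phase for the difluoromethyl member, -18.2 kcal/mol, is lower than that for the dimethoxymethyl member, -15.4 kcal/mol.

To see how far the effect hangs on the level, we write up one line more: the barrier in electronic energy above the separated molecules at B3LYP-D3(BJ)/def2-SVP in the gas phase for the difluoromethyl member, 10.9 kcal/mol, is lower than that for the dimethoxymethyl member, 15.4 kcal/mol.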